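What happens, bond by bond, when `COC(=O)O[CH2:8][C:5](=O)[N:7]=[N+:9]=[N-:1]` loses `N#N` and becomes `COC(=O)OCN=C=O`?

C8-N7 has to form, and both C8-C5 and N7-N9 have to break. Let us put those labels on the drawing, and take our time over it: `COC(=O)O[CH2:8][C:5](=O)[N:7]=[N+:9]=[N-:1]>>COC(=O)O[CH2:8][N:7]=[C:5]=O.[N:9]#[N:1]`. Read the reactant from the left. C8 is the methylene carbon, and it carries an oxygen of the carbonate group. C5 is the carbonyl carbon next to it. N7 is the nitrogen bonded to C5, N9 is the middle atom of the chain of three nitrogens, and N1 is the end of that chain.

Now compare this with the products. In the reactant C8 is bonded to C5, and in the product it is bonded to N7, so C8 trades one partner for another. C5-N7 rises to a double bond, and C5 keeps its own oxygen. N9 and N1 leave as a molecule of their own, drawn with a triple bond between them. The carbonate group is drawn the same on both sides.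

That much can be read from the drawing, and it leaves three things open. Where along the path does the transition state lie? How high is it? And do the three bonds that are made or broken change together, or one after the other?

Two conventions come next, and then we can walk the path. The level is B3LYP-D3(BJ)/def2-SVP in the gas phase and the energies are given in electronic energy, unless something else is named; a barrier is counted from the minimum at the reactant end of the path. By bond order is meant the Wiberg bond order in the IAO basis, by charge the IAO charge.

Go to the top of the climb and look at the three bonds there. How far is C8 from N7, how much holds C8 to C5, and what remains between N7 and N9? At 25% of the stretch of the path in which the bonds change the electronic energy at B3LYP-D3(BJ)/def2-SVP in the gas phase is 38.3 kcal/mol above the minimum at the reactant end of the path, with C8-N7 at 2.21 Å (bond order 0.15), C8-C5 at 1.63 Å (0.74), N7-N9 at 1.80 Å (0.47).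

Where does that put the transition state? The transition state lies at 25% of the stretch of the path in which the bonds change, and judged by how far the bond changes have come, the transition state is early.

Now set the bond to N9 beside the other two at this point. N7-N9 is further along than C8-N7 at the transition state, and at the transition state, N7-N9 is further along than C8-C5.

How high is this saddle point? The climb comes out as a barrier of 38.3 kcal/mol in electronic energy above the minimum at the reactant end of the path at B3LYP-D3(BJ)/def2-SVP in the gas phase. Beside it stands a barrier of 31.0 kcal/mol in electronic energy above the minimum at the reactant end of the path at ωB97M-V/def2-TZVP//B3LYP-D3(BJ)/def2-SVP in the gas phase.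

That leaves the remaining question, the sequence of events over the whole path. The path runs in one stage. As for the sequence of the bonds, along the path C8-N7 lags behind N7-N9, and along the path N7-N9 changes before C8-C5.

Then follow the atoms to the product end of the stretch. Look at how close C8 now stands to N7, and at what remains of its link to C5 and of the link from N7 to N9. At 97% of the stretch of the path in which the bonds change the electronic energy at B3LYP-D3(BJ)/def2-SVP in the gas phase is 26.0 kcal/mol below the minimum at the reactant end of the path, with C8-N7 at 1.51 Å (bond order 0.90), C8-C5 at 2.09 Å (0.06), N7-N9 at 2.76 Å (0.01).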